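What could the forecaster see, and what stayed hidden from it? It saw the structures and the bonds that change, along with the level and the medium, while every number of the calculation stayed hidden from it. The step runs as `Clc1cccc([N:9]=[N+:8]=[N-:6])c1.COC(=O)C[C:4]#[CH:5]>>COC(=O)C[c:4]1[n:6][n:8][n:9](-c2cccc(Cl)c2)[cH:5]1`. As drawn, from left to right, this step is a 1,3-dipolar cycloaddition of an azide to an alkyne. Partner A is `[N-:6]=[N+:8]=[N:9]c1cccc(Cl)c1`, which bears N6, N8 and N9, and partner B is `[CH:5]#[C:4]CC(=O)OC`, which bears C4 and C5.

Start with the drawing. N9 bears the aryl ring, and the chlorine stands meta to N9. C5 is the terminal alkyne carbon and carries hydrogen. C4 carries a methylene group that leads on to the ester group. N9-C5 and N6-C4 are the bonds that form. The product holds a five-membered ring of three nitrogens and two carbons. A sceptical reader needs three answers from here: how high the barrier is, how long the new bonds are at the saddle point, and where on the path that saddle point lies.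

The forecaster reasoned that the ester group would act only weakly on the alkyne because a saturated carbon would insulate it from C4. It judged that the meta chlorine would be only mildly withdrawing. It concluded that neither partner would be strongly activated. It expected a barrier that neither substituent would do much to reduce. The forecaster reasoned that terminal C5 would be better able to accept the approaching N9. It expected N9-C5 to be the shorter of the two at the saddle point, and it thought that the alkyl branch on C4 would keep N6-C4 somewhat longer. The forecaster judged that both bonds would still be remote from their ring values and that the fragments would be only moderately bent. It concluded that the transition state would be early.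

What has to be known first is whether anything stands between the two sides of the path. The path runs in one stage, over a saddle point with a single imaginary frequency of 370i cm-1. Which forming bond carries the motion in that mode? Of the stretching of the two forming bonds in the imaginary mode, N6-C4 makes up 68%.

Now the distances. The optimised structure has N9-C5 measuring 2.21 Å at the transition state. The forecast of 2.18 Å for N9-C5 is 0.03 Å shorter than the calculated value and counts as a hit. Turning to the bond at C4, the saddle point shows N6-C4 measuring 2.16 Å. The forecast of 2.30 Å for N6-C4 is 0.14 Å longer than the calculated value and counts as a hit. Set side by side, N9-C5 at the transition state, 2.21 Å, is longer than N6-C4, 2.16 Å. How much distance remains to be covered? The finished ring has N9-C5 measuring 1.36 Å at the product end of the path and N6-C4 measuring 1.37 Å.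

A distance alone leaves open how much bond exists at that separation, so a second measure is needed. By bond order is meant the Wiberg bond order in the IAO basis, by charge the IAO charge, at B3LYP-D3(BJ)/def2-SVP. The saddle point carries N9-C5 with a bond order of 0.27 at the transition state and N6-C4 with a bond order of 0.30. Within the partners themselves the calculation has N8-N6 with a bond order of 2.12 and C5-C4 with a bond order of 2.53. What share of the journey does that make? N9-C5 has made 22% of its change in bond order, and N6-C4 has made 23% of its change in bond order. N6-C4 and N9-C5 are about equally far along at the transition state, with a synchronicity of 0.97 at the transition state. The two forming bonds have made 22% of their change in bond order on average at the transition state. The blind forecast that the transition state would be early holds: the transition state is early.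

That leaves the energy, and a number means nothing until its terms are fixed. Unless something else is named, barriers are counted from the separated molecules and given in electronic energy, in the gas phase, at ωB97M-V/def2-TZVP//B3LYP-D3(BJ)/def2-SVP. What does it cost to deform each partner, and what comes back from their contact? The 18.9 kcal/mol of electronic energy to distort partner A, the 7.9 kcal/mol of electronic energy to distort partner B and the electronic interaction energy of -12.6 kcal/mol between them add up to the barrier of 14.2 kcal/mol in electronic energy above the separated molecules at B3LYP-D3(BJ)/def2-SVP in the gas phase. Which pair of frontier orbitals stands closer? The gap from the HOMO of partner B to the LUMO of partner A at B3LYP-D3(BJ)/def2-SVP, 5.9 eV, is smaller than the gap from the HOMO of partner A to the LUMO of partner B at B3LYP-D3(BJ)/def2-SVP, 6.6 eV.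

How much separates the two ends of the path? The calculation has a -74.5 kcal/mol reaction energy at ωB97M-V/def2-TZVP//B3LYP-D3(BJ)/def2-SVP in the gas phase, in electronic energy, between the separate, relaxed molecules of the two sides. Does a surrounding medium move the barrier? The barrier, counted from the separated molecules, rises by 1.2 kcal/mol on the way from the gas phase into the SMD (solvation model based on density) continuum model of acetonitrile, at B3LYP-D3(BJ)/def2-SVP, in electronic energy. For the other medium, the barrier, counted from the separated molecules, moves by 0.0 kcal/mol on the way from the gas phase into the SMD (solvation model based on density) continuum model of toluene, at B3LYP-D3(BJ)/def2-SVP, in electronic energy: the two values count as about the same.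

One doubt remains: how much does the height depend on the method? Keeping the structures of the saddle point and of the minima on both sides as B3LYP-D3(BJ)/def2-SVP gave them, the barrier in electronic energy above the separated molecules in the gas phase is 14.2 kcal/mol at B3LYP-D3(BJ)/def2-SVP, 17.4 kcal/mol at B3LYP-D3(BJ)/def2-TZVP, 20.3 kcal/mol at M06-2X/6-311+G(d,p), 19.7 kcal/mol at ωB97X-D/6-311+G(d,p) and 20.0 kcal/mol at ωB97M-V/def2-TZVP. The blind forecast of 25.5 kcal/mol for the barrier in electronic energy above the separated molecules at ωB97M-V/def2-TZVP//B3LYP-D3(BJ)/def2-SVP in the gas phase lies 5.5 kcal/mol over the calculated value.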